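The bonds to be made in `CC(C)/[CH:9]=[S+:2]/[O-:8].Fc1ccccc1[CH:1]=[CH2:5]>>CC(C)[C@@H:9]1[S:2][O:8][C@H:1](c2ccccc2F)[CH2:5]1` are C9-C5 and O8-C1, and as drawn none is broken outright. C9-S2 drops to a single bond and C5-C1 drops to a single bond, while S2-O8 is drawn as a single bond on both sides of the arrow.

The left-hand partner, `CC(C)/[CH:9]=[S+:2]/[O-:8]`, is a sulfine: a chain of three atoms, C9, S2 and O8, with a double bond from C9 to S2, a positive formal charge on S2 and a negative formal charge on O8. C9 bears the isopropyl group and one hydrogen. The other partner, `[CH2:5]=[CH:1]c1ccccc1F`, is a styrene with a fluorine on the ring, ortho to the vinyl group. C1 is the alkene carbon that bears the aryl ring, and C5 is the methylene end.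

The two ends of the sulfine chain, C9 and O8, are the atoms that take up the alkene. C9 bonds to the methylene end C5, and O8 bonds to C1, the carbon bearing the aryl ring. S2 gains no new neighbour and stays between C9 and O8. The product, `CC(C)[C@H:9]1[CH2:5][C@@H:1](c2ccccc2F)[O:8][S:2]1`, is a ring of five atoms that runs S2, O8, C1, C5, C9 and back to S2. The formal charges of the sulfine are gone from it, S2 has two single bonds, and C5 is a methylene group between C1 and C9. C9 keeps the isopropyl group, C1 keeps the aryl ring, and both carbons are stereocentres as drawn.

C9-C5 and O8-C1 form in the same step. The transition state of this step is endo, and at it the reacting atoms form a ring of five atoms: C9, C5, C1, O8 and S2. How high does that saddle point stand?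

Each number in a solvent rests on single points at the gas-phase geometries, in electronic energy at B3LYP-D3(BJ)/def2-SVP, and is set against the gas phase; the barrier is counted from the complex of the two partners; up to 0.5 kcal/mol counts as about the same. For this step the calculation gives a barrier of 11.8 kcal/mol in the gas phase. Acetonitrile raises the barrier by 0.2 kcal/mol in the conductor-like model and lowers it by 0.4 kcal/mol in SMD: both count as about the same as in the gas phase. Toluene raises the barrier by 0.1 kcal/mol in the conductor-like model and lowers it by 0.4 kcal/mol in SMD: both count as about the same as in the gas phase. Acetonitrile and toluene leave the barrier about where the other does, 0.1 kcal/mol apart, both in the conductor-like model. Charges are IAO charges. The labelled atoms are C9, S2 and O8 of the sulfine and C1 and C5 of the alkene, where C9-C5 and O8-C1 form, C9-S2 and C5-C1 drop to single bonds, and S2-O8 stays a single bond as drawn. Signs aside, the labelled atoms bear 0.40 e less charge at the transition state than at the reactant end of the path. Of every 100 steps computed alike whose labelled atoms bear over 0.10 e less charge, signs aside, at the transition state, acetonitrile in the conductor-like model lowers the barrier in 31, leaves it about the same in 35 and raises it in 34: this step is one of the 35 with about the same barrier; in SMD acetonitrile leaves this step's barrier about the same. On the same geometries the more reliable ωB97M-V/def2-TZVP gives this step a gas-phase barrier of 20.0 kcal/mol.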